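`C=[C:3]([O:8]N)[NH:2][CH2:9]C`

What has to happen to the bonds before any energy is worth asking for? C9-O8 forms, while C9-N2 breaks and C3-O8 breaks. In the reactant `C=[C:3]([O:8]N)[NH:2][CH2:9]C`, C3 carries both O8 and N2, and N2 carries the ethyl group through C9. The products are `C[CH2:9][O:8]N` and `C=[C:3]=[NH:2]`: the ethyl carbon C9 has left N2 for O8, and O8 has let go of C3. In the drawn structures N2-C3 rises to a double bond. At the saddle point the reacting atoms C3, O8, C9 and N2 form a ring of four atoms.

A barrier is always a barrier at some level, and the sceptic asks where the structures come from. The saddle point and the minima on both sides were optimised at B3LYP-D3(BJ)/def2-SVP in the gas phase; every other level named below is a single point on those structures. A convention has to be fixed next: energies are given in electronic energy at B3LYP-D3(BJ)/def2-SVP in the gas phase, unless something else is named, and a barrier is counted from the minimum at the reactant end of the path.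

How high is the climb to this four-atom ring at the level of the optimisation? How high is it at the other levels? What does the dispersion term do to it?

For the level of the optimisation the calculation finds a barrier of 83.4 kcal/mol in electronic energy above the minimum at the reactant end of the path at B3LYP-D3(BJ)/def2-SVP in the gas phase. With the dispersion term left out, the same step has a barrier of 84.4 kcal/mol in electronic energy above the minimum at the reactant end of the path at B3LYP/def2-SVP//B3LYP-D3(BJ)/def2-SVP in the gas phase. The third level assigns it a barrier of 85.5 kcal/mol in electronic energy above the minimum at the reactant end of the path at ωB97M-V/def2-TZVP//B3LYP-D3(BJ)/def2-SVP in the gas phase.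

What separates the ends of the path? The computed answer starts with a 23.8 kcal/mol reaction energy in electronic energy between the minima at the two ends of the path at B3LYP-D3(BJ)/def2-SVP in the gas phase. Next stands a 22.1 kcal/mol reaction energy in electronic energy between the minima at the two ends of the path at B3LYP/def2-SVP//B3LYP-D3(BJ)/def2-SVP in the gas phase, and then a 21.8 kcal/mol reaction energy in electronic energy between the minima at the two ends of the path at ωB97M-V/def2-TZVP//B3LYP-D3(BJ)/def2-SVP in the gas phase.

Now the shifts for the barrier. As for the dispersion term, at B3LYP-D3(BJ)/def2-SVP, in electronic energy, the D3(BJ) dispersion term lowers the barrier, counted from the minimum at the reactant end of the path, by 1.1 kcal/mol. As for the third level, in electronic energy in the gas phase, the change from B3LYP-D3(BJ)/def2-SVP to ωB97M-V/def2-TZVP//B3LYP-D3(BJ)/def2-SVP raises the barrier, counted from the minimum at the reactant end of the path, by 2.1 kcal/mol.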